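`O=[C:6]=[C:7](Cl)Cl.CC[C:1]#[C:2]C1OCCO1`

The bonds to look for in this drawing are C7-C2 and C6-C1: `O=[C:6]=[C:7](Cl)Cl.CC[C:1]#[C:2]C1OCCO1>>CC[C:1]1=[C:2](C2OCCO2)[C:7](Cl)(Cl)[C:6]1=O`. The step drawn here, read from left to right, is a [2+2] cycloaddition of a ketene with an alkyne to a cyclobutenone.

One molecule is dichloroketene, a chain of three atoms, oxygen, C6 and C7, joined by two double bonds, and C7 bears two chlorine atoms. The other molecule is an alkyne with its triple bond between C1 and C2. C1 bears an ethyl group. C2 bears a dioxolane ring, five atoms of which two are oxygen, joined through the ring carbon that stands between those two oxygens; that carbon is an acetal carbon and also bears a hydrogen. C7-C2 forms between the chlorine-bearing carbon of the ketene and the dioxolane end of the alkyne. C6-C1 forms between the oxygen-bearing carbon of the ketene and the ethyl end of the alkyne. C7-C6 drops to a single bond. C1-C2 is triple in the alkyne and double in the product. New in the product is a four-membered ring of carbons in the sequence C1, C2, C7, C6, where C6 is a ketone carbon, C7 bears its two chlorines, C2 bears the dioxolane ring and C1 bears the ethyl group.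

Both barriers start from the separated molecules; B3LYP-D3(BJ)/def2-SVP is the level of geometries, harmonic frequencies and energies alike; the gases are ideal, 1 atm each, 298.15 K; in this class two molecules meet at the saddle point. A Gibbs free energy of activation adds to the electronic barrier the changes in zero-point energy, thermal enthalpy and, times minus the temperature, entropy. This step has an electronic barrier of 5.5 kcal/mol; in free energy it stands at 20.6 kcal/mol: a correction of +15.1 kcal/mol. By itself the entropy term is +15.1 kcal/mol: two molecules that moved freely are one unit at the saddle point, and that motion is now vibration. +12.4 kcal/mol is the median correction over 102 of the class's steps, and +10.4 kcal/mol to +14.0 kcal/mol holds four in five of them; the step told here lies over that range. Adding 12.4 kcal/mol to the electronic barrier of each of these steps gave the one in free energy to within 2.0 kcal/mol in at least four cases in five: the margin to keep. Here: 5.5 kcal/mol plus 12.4 kcal/mol makes 17.9 kcal/mol, against 20.6 kcal/mol computed: 2.7 kcal/mol apart, outside the margin.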